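The question is how high the barrier of `C=[CH:3][CH:9]=C.[H]/N=[CH:7]\[NH2:1]>>[H]/N=[CH:7]\[CH:3]=C.C=[CH:9][NH2:1]` lies and what its transition state looks like.

The forecaster could see the drawn structures, the bonds that change, the level, the medium and the question, but the calculation's numbers were closed to it. Partner A is `C=[CH:3][CH:9]=C`, which bears C3 and C9, and partner B is `[H]/N=[CH:7]\[NH2:1]`, which bears N1 and C7. C3 and C9 are the two central carbons of partner A, and each carries a terminal double bond. In partner B, C7 is bonded to N1 and carries a double bond to the second nitrogen. The products are `[H]/N=[CH:7]\[CH:3]=C`, where C7 is bonded to C3, and `C=[CH:9][NH2:1]`, where N1 is bonded to C9. So C9-C3 and N1-C7 break, while C7-C3 and N1-C9 form. All three double bonds appear on both sides of the reaction. Each partner gives up one single bond and receives one. At the transition state the reacting atoms form a ring of four atoms.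

The forecaster reasoned that the exchange would consume no double bond to pay for the new single bonds. It reasoned that two closed-shell partners would find no low-energy concerted route. The forecaster argued that two pairs of bonding electrons would have to pass through an antibonding arrangement at the same time. Delocalization around C3 and C9 and around C7 and N1 should lend the partly broken bonds some stabilization, but it should not make the exchange cheap. From these thoughts the forecaster judged how high the barrier would be. The forecaster pictured a four-membered ring with all four bonds partway between made and broken. It reasoned that reactants and products would be close in bonding type and energy, and that the transition state would therefore lie central on the path. C9-C3 should be stretched beyond its single-bond length. N1-C9 should be of like partial character and a little shorter because of the smaller nitrogen and the polar bond.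

Now the calculation, beginning with the frontier orbitals of the two separate partners. Partner A has the HOMO of partner A at -6.5 eV at B3LYP-D3(BJ)/def2-SVP and the LUMO of partner A at -1.0 eV at B3LYP-D3(BJ)/def2-SVP. Partner B has the HOMO of partner B at -6.5 eV at B3LYP-D3(BJ)/def2-SVP and the LUMO of partner B at 1.1 eV at B3LYP-D3(BJ)/def2-SVP. Across the pair, the gap from the HOMO of partner A to the LUMO of partner B at B3LYP-D3(BJ)/def2-SVP, 7.6 eV, is larger than the gap from the HOMO of partner B to the LUMO of partner A at B3LYP-D3(BJ)/def2-SVP, 5.5 eV.

The energies come next. Unless something else is named, an energy here is an electronic energy at M06-2X/def2-TZVP on geometries from B3LYP-D3(BJ)/def2-SVP in the gas phase, and a barrier is counted from the complex of the two partners. The exchange carries a 2.7 kcal/mol reaction energy in electronic energy between the minima at the two ends of the path at M06-2X/def2-TZVP//B3LYP-D3(BJ)/def2-SVP in the gas phase. For the saddle point the calculation gives a barrier of 99.5 kcal/mol in electronic energy above the complex of the two partners at M06-2X/def2-TZVP//B3LYP-D3(BJ)/def2-SVP in the gas phase. The blind forecast of 62.0 kcal/mol for the barrier in electronic energy above the complex of the two partners at M06-2X/def2-TZVP//B3LYP-D3(BJ)/def2-SVP in the gas phase lies 37.5 kcal/mol under the calculated value.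

The path runs in one stage, over a saddle point with a single imaginary frequency of 412i cm-1. C9-C3 makes up 68% of the stretching of the four forming and breaking bonds in the imaginary mode, and C7-C3 makes up 30% of the stretching of the four forming and breaking bonds in the imaginary mode. N1-C9 makes up 1% of the stretching of the four forming and breaking bonds in the imaginary mode, and N1-C7 makes up 1% of the stretching of the four forming and breaking bonds in the imaginary mode.

The geometry starts with the breaking bond C9-C3. The optimised path has C9-C3 at 1.47 Å at the reactant end of the path and C9-C3 at 2.06 Å at the transition state. The forecast of 2.10 Å for C9-C3 is 0.04 Å longer than the calculated value and counts as a hit.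

Then comes the forming bond N1-C9. The computed path has N1-C9 at 1.38 Å at the product end of the path and N1-C9 at 1.49 Å at the transition state. The forecast of 2.05 Å for N1-C9 is 0.56 Å longer than the calculated value.

The remaining two bonds complete the ring. The ends of the path hold N1-C7 at 1.37 Å at the reactant end of the path and C7-C3 at 1.47 Å at the product end of the path. The saddle point shows C7-C3 at 2.19 Å at the transition state and N1-C7 at 1.52 Å.

Charges and bond orders close the account. By bond order is meant the Wiberg bond order in the IAO basis, by charge the IAO charge, at B3LYP-D3(BJ)/def2-SVP. On N1 the path has a charge of -0.49 e on N1 at the reactant end of the path and a charge of -0.21 e on N1 at the transition state. On C3 it has a charge of -0.14 e on C3 at the reactant end of the path and a charge of -0.31 e on C3 at the transition state.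

How far has each bond come at the saddle point? The bond order of N1-C9 at the transition state, 0.90, is larger than that of C7-C3, 0.28, and the bond order of C9-C3 at the transition state, 0.40, is smaller than that of N1-C7, 0.84. N1-C9 has made 75% of its change in bond order at the transition state, and C9-C3 has made 63% of its change in bond order. C7-C3 has made 25% of its change in bond order, and N1-C7 has made 29% of its change in bond order. On average the four forming and breaking bonds stand at 48% of their change in bond order. The blind forecast that the transition state would be central holds: this is a central transition state.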